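What sits on the atoms that react, before anything is claimed about them? The drawing settles that much: `O=[C:8]=[C:3](Cl)Cl.CC[C:6]#[C:5]C(C)(C)C>>CC[C:6]1=[C:5](C(C)(C)C)[C:3](Cl)(Cl)[C:8]1=O`. C3 carries two chlorine atoms and is doubly bonded to C8, which carries the oxygen. In the second molecule, C5 carries a tert-butyl group and C6 an ethyl group. C3-C5 and C8-C6 are the new bonds, and C3-C8 drops to a single bond. C6-C5 is drawn triple on the left and double on the right. The product as drawn holds a four-membered ring. The step drawn here, read from left to right, is a [2+2] cycloaddition of a ketene with an alkyne to a cyclobutenone.

A drawing carries no energy. What has to be known is how high the barrier is, and how much that number depends on the level that delivers it. The saddle point and the minima on both sides were optimised at B3LYP-D3(BJ)/def2-SVP; every other level here is a single point on those structures. Can one level's barrier be taken on trust? How far does the number differ with the dispersion term removed, with another functional, with another basis set?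

Unless the sentence names something else, read every energy as electronic energy at B3LYP-D3(BJ)/def2-SVP in the gas phase and every barrier as measured from the complex of the two partners.

Start at the level of the geometry, where the calculation finds an 11.8 kcal/mol barrier in electronic energy above the complex of the two partners at B3LYP-D3(BJ)/def2-SVP in the gas phase. For the whole step, the computed value is a -53.2 kcal/mol reaction energy in electronic energy between the minima at the two ends of the path at B3LYP-D3(BJ)/def2-SVP in the gas phase.

What remains once the dispersion term is taken away? This calculation has a 14.3 kcal/mol barrier in electronic energy above the complex of the two partners at B3LYP/def2-SVP//B3LYP-D3(BJ)/def2-SVP in the gas phase. The whole step then comes to a -49.8 kcal/mol reaction energy in electronic energy between the minima at the two ends of the path at B3LYP/def2-SVP//B3LYP-D3(BJ)/def2-SVP in the gas phase. At B3LYP-D3(BJ)/def2-SVP, in electronic energy, the D3(BJ) dispersion term lowers the barrier, counted from the complex of the two partners, by 2.5 kcal/mol.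

What happens when the functional changes and the basis set stays? The next level brings a 7.9 kcal/mol barrier in electronic energy above the complex of the two partners at PBE0-D3(BJ)/def2-SVP//B3LYP-D3(BJ)/def2-SVP in the gas phase. Its value for the whole step is a -62.6 kcal/mol reaction energy in electronic energy between the minima at the two ends of the path at PBE0-D3(BJ)/def2-SVP//B3LYP-D3(BJ)/def2-SVP in the gas phase. From B3LYP-D3(BJ)/def2-SVP to PBE0-D3(BJ)/def2-SVP//B3LYP-D3(BJ)/def2-SVP the barrier, counted from the complex of the two partners, falls by 3.9 kcal/mol; both barriers are in electronic energy in the gas phase.

Two further levels use one functional with two basis sets, and each needs checking on its own. The first of them brings a 12.6 kcal/mol barrier in electronic energy above the complex of the two partners at ωB97X-D/6-311+G(d,p)//B3LYP-D3(BJ)/def2-SVP in the gas phase, and the whole step stands at a -57.0 kcal/mol reaction energy in electronic energy between the minima at the two ends of the path at ωB97X-D/6-311+G(d,p)//B3LYP-D3(BJ)/def2-SVP in the gas phase. From B3LYP-D3(BJ)/def2-SVP to ωB97X-D/6-311+G(d,p)//B3LYP-D3(BJ)/def2-SVP the barrier, counted from the complex of the two partners, moves by 0.8 kcal/mol: the two values count as about the same; both barriers are in electronic energy in the gas phase. The second brings a 14.1 kcal/mol barrier in electronic energy above the complex of the two partners at ωB97X-D/def2-TZVP//B3LYP-D3(BJ)/def2-SVP in the gas phase, and the whole step stands at a -53.8 kcal/mol reaction energy in electronic energy between the minima at the two ends of the path at ωB97X-D/def2-TZVP//B3LYP-D3(BJ)/def2-SVP in the gas phase. From B3LYP-D3(BJ)/def2-SVP to ωB97X-D/def2-TZVP//B3LYP-D3(BJ)/def2-SVP the barrier, counted from the complex of the two partners, rises by 2.3 kcal/mol; both barriers are in electronic energy in the gas phase.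

One level remains to be asked. It yields a 14.5 kcal/mol barrier in electronic energy above the complex of the two partners at ωB97M-V/def2-TZVP//B3LYP-D3(BJ)/def2-SVP in the gas phase, and for the whole step a -52.9 kcal/mol reaction energy in electronic energy between the minima at the two ends of the path at ωB97M-V/def2-TZVP//B3LYP-D3(BJ)/def2-SVP in the gas phase. From B3LYP-D3(BJ)/def2-SVP to ωB97M-V/def2-TZVP//B3LYP-D3(BJ)/def2-SVP the barrier, counted from the complex of the two partners, rises by 2.7 kcal/mol; both barriers are in electronic energy in the gas phase.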